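Question: for the splitting of `CCCC(=O)NN` into `C=CC` and `NNC=O`, what would one forecast from the structures alone for the barrier, for the lengths of the changing bonds and for the look of the transition state, and what does the calculation give?

The forecaster thought at once of a ring of four atoms in which a hydrogen shift would be coupled to the cleavage of a carbon-carbon bond. The forecaster reasoned that such a ring would give poor orbital overlap, and it reasoned that a closed-shell hydrogen shift of this kind should carry a very high barrier. The forecaster pictured the hydrogen going over much like a hydride toward the carbonyl carbon. It reasoned that the neighbouring hydrazide nitrogen would feed its lone pair into the carbonyl group, so that the carbonyl carbon should take up the hydrogen less readily and the barrier should be raised. The methyl group was thought to help the developing double bond only slightly. The forecaster assumed that the carbon-carbon bond would be largely broken at the saddle point, so it expected that bond to be strongly stretched. The forecaster expected the new bond to hydrogen to be partly made, and it expected the transition state to be central.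

The labelled reaction is `C[CH2:6][CH2:3][C:7](=O)NN>>C[CH:6]=[CH2:3].NN[CH:7]=O`. As drawn, H6 sits on C6 in the reactant and on C7 in the hydrazide product. Between the two pictures C6-H6 breaks, C3-C7 breaks and C7-H6 forms. In the propene product C3-C6 rises to a double bond. The reacting atoms C6, C3, C7 and H6 make up the ring of four.

At the saddle point the calculation gives C7-H6 at 1.21 Å and C6-H6 at 1.69 Å and C3-C7 at 1.70 Å at the transition state. For the hydrogen between its two carbons, C7-H6 at the transition state, 1.21 Å, is shorter than C6-H6, 1.69 Å.

A word on the electronic measures that come next: the bond orders are of Wiberg's kind, in the IAO basis and the charges are IAO charges, at B3LYP-D3(BJ)/def2-SVP on the data set's geometries. For the two bonds that break, the bond order of C3-C7 at the transition state, 0.69, is larger than that of C6-H6, 0.21. The calculation also gives a C7-H6 bond order of 0.65 at the transition state and a C3-C6 bond order of 1.17. On how much of its change each bond shows: C7-H6 stands at 73% of its change in bond order, and C6-H6 stands at 78% of its change in bond order. For the carbon-carbon bond, C3-C7 stands at 28% of its change in bond order. Over the set, on average the three forming and breaking bonds stand at 60% of their change in bond order. The charges at the two ends of the breaking carbon-carbon bond are a charge of -0.32 e on C3 and a charge of 0.30 e on C7. The hydrogen itself carries a charge of 0.08 e on H6. That charge is slightly positive, so by this measure the forecaster's picture of a hydride-like hydrogen is not borne out.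

Now the question of height needs a convention: unless something else is named, an energy here is an electronic energy at B3LYP-D3/TZVP in the gas phase, and a barrier is counted from the reactant as the data set optimised it on its own. The saddle point and the energies, at B3LYP-D3/TZVP, come from the RGD1 data set, which assigned the saddle point to this reaction with a trained classifier and reports no path followed from it at a DFT level; ours, on the data set's geometries, are the bond orders and charges, at B3LYP-D3(BJ)/def2-SVP. The calculation gives a barrier of 94.1 kcal/mol in electronic energy at B3LYP-D3/TZVP in the gas phase (above the reactant as the data set optimised it on its own). For the balance between the two sides it gives a reaction energy in electronic energy at B3LYP-D3/TZVP in the gas phase (between the molecules of the two sides, each as the data set optimised it on its own) that comes to 26.8 kcal/mol. For the back reaction it gives a reverse barrier in electronic energy at B3LYP-D3/TZVP in the gas phase (above the separate products, each as the data set optimised it on its own) that comes to 67.3 kcal/mol.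

The verdicts come item by item. On the barrier: the blind forecast of 76.0 kcal/mol for the barrier in electronic energy at B3LYP-D3/TZVP in the gas phase (above the reactant as the data set optimised it on its own) was 18.1 kcal/mol too low. On the new bond to hydrogen: the blind forecast of 1.45 Å for C7-H6 at the transition state was 0.24 Å too long. On the carbon-carbon bond: the forecast of 2.15 Å for C3-C7 was 0.45 Å too long. On the place of the transition state: the blind forecast that the transition state would be central holds: the saddle point is central.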